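`C/[C:5](N)=[N:3]\[CH:1]=[C:7](N)N`

Student: Which bonds have to be made and changed among C7, C5, C1 and N3 in this step, and what does the calculation say about its barrier?

Tutor: Take the step as drawn: `C/[C:5](N)=[N:3]\[CH:1]=[C:7](N)N>>C[C:5]1(N)[N:3]=[CH:1][C:7]1(N)N`. In this step a carbon-carbon bond forms, a carbon-nitrogen single bond becomes a double bond, a carbon-carbon double bond becomes a single bond and a carbon-nitrogen double bond becomes a single bond; the steps of its class, steps that start from one molecule, taken from a public data set and computed anew, all share this pattern of bonds between the same elements. Of a structure only the changing bonds, and which of them have an atom in common, decide on membership; 10 non-hydrogen atoms is the largest member's size.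

Now the bonds by their labels. C7-C5 is the one new bond, and it joins the two ends of a chain. C7-C1 drops to a single bond, C1-N3 rises to a double bond, and C5-N3 drops to a single bond. The reactant is an open chain of four non-hydrogen atoms, C5, N3, C1 and C7, with a double bond at each end, C5-N3 and C1-C7, and a single bond between N3 and C1. C5 carries a methyl group and an amino group, C1 carries one hydrogen, and C7 carries two amino groups. N3 carries nothing beyond its two neighbours in the chain. At the saddle point the reacting atoms form a ring of four atoms.

The product is a four-membered ring whose one double bond lies between C1 and N3. C5 now bears the methyl group, an amino group and the new bond to C7, and C7 bears its two amino groups beside that bond.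

On geometries from B3LYP-D3(BJ)/def2-SVP throughout: electronic energies in the gas phase, with barriers from the minimum at the reactant end of the path. This step's barrier is 43.9 kcal/mol at B3LYP-D3(BJ)/def2-SVP and 43.0 kcal/mol at ωB97M-V/def2-TZVP: it moves by -0.9 kcal/mol. Eight of ten of the 289 steps of its class computed alike show a move between -3.4 kcal/mol and +0.7 kcal/mol, with a median of -0.8 kcal/mol: this step lies inside that span. The class's median move, -0.8 kcal/mol, is smaller than the allowance, so it is the allowance that counts; for a next step computed alike expect the barrier at ωB97M-V/def2-TZVP within 2.6 kcal/mol of its barrier at B3LYP-D3(BJ)/def2-SVP plus the class's median: of the steps counted, eight of ten or more bear that out. Taken as it is, this step's barrier at B3LYP-D3(BJ)/def2-SVP misses the one at ωB97M-V/def2-TZVP by 0.9 kcal/mol; once the median is added the distance is 0.1 kcal/mol (the sum: 43.1 kcal/mol): within the allowance. This step is itself among the 289 steps counted.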